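Which bonds have to be made and broken in `C[C:7](=[CH2:6])[CH-:2][N+:4](c1ccc(C#N)cc1)=[CH2:1]>>C[C:7]1=[CH:2][N:4](c2ccc(C#N)cc2)[CH2:1][CH2:6]1`?

As drawn, from left to right, this step is a 1,5-electrocyclisation of a C-vinyl azomethine ylide.

C1-C6 forms between the two methylene ends, and it is the one new bond. No bond breaks outright. N4-C1 drops to a single bond, C7-C6 drops to a single bond, and C2-C7 rises to a double bond.

What is the molecule on the left? It is an open chain of five atoms, C6, C7, C2, N4 and C1. C6 is doubly bonded to C7, and N4 doubly to C1, with single bonds from C7 to C2 and from C2 to N4. The formal charges are positive on N4 and negative on C2.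

What is the molecule on the right? It carries no formal charge. Its new ring has five members, four carbons and one nitrogen.

What sits at the reacting atoms? C7 bears a methyl group. N4 bears a phenyl ring with a cyano group para to the nitrogen. C2 bears one hydrogen, and C1 and C6 bear two each.

Both levels are run on one set of geometries, from B3LYP-D3(BJ)/def2-SVP; reaction energies are differences between the reactant and the product, each at its lowest located minimum; all energies are electronic energies in the gas phase.

At B3LYP-D3(BJ)/def2-SVP this step's reaction energy is -49.7 kcal/mol; at ωB97M-V/def2-TZVP it is -53.2 kcal/mol; that is a shift of -3.5 kcal/mol.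

Within the class, over 124 counted steps, the median shift is -6.4 kcal/mol, with eight of ten between -8.1 kcal/mol and -3.9 kcal/mol; this step is among those counted and lies over that span.

As to a further step of the class, the class's rule gives its reaction energy at ωB97M-V/def2-TZVP as the one at B3LYP-D3(BJ)/def2-SVP less 6.4 kcal/mol, usually to within 2.5 kcal/mol, as far as that span reaches from the median; such a margin covers the move from one level to the other and says nothing of the error left at the second.

Worked on this step, -49.7 kcal/mol less 6.4 kcal/mol makes -56.1 kcal/mol; the value computed at ωB97M-V/def2-TZVP is -53.2 kcal/mol, a gap of 2.9 kcal/mol, outside the margin.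

How often such an estimate holds was counted on some computed cases of the class; for further cases it may hold less often.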